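`CC(C)(C)O/[CH:1]=[CH:8]/[CH2:6][N:3]=[N+:4]=[N-:9]>>CC(C)(C)O[C@H:1]([CH:8]=[CH2:6])[N:9]=[N+:4]=[N-:3]`

`CC(C)(C)/[CH:1]=[CH:8]/[CH2:6][N:3]=[N+:4]=[N-:9]>>CC(C)(C)[C@@H:1]([CH:8]=[CH2:6])[N:9]=[N+:4]=[N-:3]`

The two reactions drawn here belong to one class: read from left to right, each is a [3,3]-sigmatropic shift of an allylic azide (Winstein rearrangement).

The single change between the two structures is the group on C1. The tert-butoxy member carries a tert-butoxy group there, joined to C1 through its oxygen atom; the tert-butyl member carries a tert-butyl group, joined to C1 through its central carbon. The rest of the two molecules is the same. Each reactant has a three-carbon chain, C1, C8 and C6, with a double bond between C1 and C8 and an azide group on the end carbon C6. The azide is attached through N3, its three nitrogens run N3, N4, N9, and N9 is the free end. In both reactions one new bond forms and one breaks: N9-C1 forms and N3-C6 breaks. In the same step, C6-C8 rises to a double bond and C8-C1 drops to a single bond. C1 gains a bond to nitrogen, so the changed group sits directly on a reacting atom. Each product has the azide on C1, attached through N9, with N3 as the free end. Beside it on C1 stands the changed group and a terminal double bond, C8 to C6.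

Both levels use one set of geometries, optimised at B3LYP-D3(BJ)/def2-SVP; all barriers here are electronic energies in the gas phase; a gap is called only where it is larger than 1.0 kcal/mol; a barrier means, for both members, the height above the reactant at its lowest located minimum.

At B3LYP-D3(BJ)/def2-SVP the barrier is 19.9 kcal/mol for the tert-butoxy member and 23.5 kcal/mol for the tert-butyl member: the two lie 3.6 kcal/mol apart, and the tert-butoxy member has the lower barrier.

The barriers at B3LYP-D3(BJ)/def2-TZVP are 17.6 kcal/mol for the tert-butoxy member and 22.0 kcal/mol for the tert-butyl member: the two lie 4.4 kcal/mol apart, and the tert-butoxy member has the lower barrier.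

Going from B3LYP-D3(BJ)/def2-SVP to B3LYP-D3(BJ)/def2-TZVP, the barrier of the tert-butoxy member moves by -2.3 kcal/mol, that of the tert-butyl member by -1.5 kcal/mol: the gap (the tert-butyl member's barrier less the tert-butoxy member's) goes from +3.6 kcal/mol to +4.4 kcal/mol and so moves by 0.8 kcal/mol.

With 106 pairs of 82 reactions of this class counted, a barrier's move has a median size of 2.3 kcal/mol, a gap's move one of 0.4 kcal/mol, and eight of ten gaps move by no more than 0.9 kcal/mol; 92 of the pairs have a gap that is called at B3LYP-D3(BJ)/def2-SVP: at B3LYP-D3(BJ)/def2-TZVP the order is kept in 86 of these, turned round in none and too close to call in 6; this pair is among those counted.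

As for a further pair of this class, the gap at B3LYP-D3(BJ)/def2-TZVP is estimated as the gap at B3LYP-D3(BJ)/def2-SVP, plus or minus 0.9 kcal/mol in eight cases of ten; a barrier by itself moves by 2.3 kcal/mol in the median, at least twice as far as a gap (0.4 kcal/mol); how true either level is lies outside these numbers.

The gap of this pair moves by 0.8 kcal/mol, which lies within the 0.9 kcal/mol that covers eight cases of ten; and the order stands: the lower barrier is the tert-butoxy member's at B3LYP-D3(BJ)/def2-SVP and at B3LYP-D3(BJ)/def2-TZVP.

How often such an estimate holds was counted on some computed cases of the class; for further cases it may hold less often.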